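`C[C@:3]1(C(F)F)[CH2:9][O:5][C:1]1=O`

Which bonds must break, and which must gain order, among C3, C9, O5 and C1 in `C[C@:3]1(C(F)F)[CH2:9][O:5][C:1]1=O>>C[C:3](C(F)F)=[CH2:9].O=[C:1]=[O:5]`?

As drawn, from left to right, this step is a loss of carbon dioxide from a beta-lactone ([2+2] cycloreversion to an alkene).

C3-C1 and C9-O5 are the two bonds that break, and the two share no atom. C3-C9 rises to a double bond. O5-C1 rises to a double bond. Every pair of atoms joined in the products is already joined in the reactant, so the step makes no connection between atoms that were apart.

The reactant `C[C@:3]1(C(F)F)[CH2:9][O:5][C:1]1=O` is one molecule built on a four-membered ring, which runs C1, O5, C9, C3 and back to C1. C1 is the carbonyl carbon of this cyclic ester: it holds a doubly bonded oxygen outside the ring, and single bonds to O5 and C3. O5 is the ring oxygen, singly bonded to C1 and C9. C9 is a methylene carbon with two hydrogens, bonded to O5 and C3. C3 is the quaternary ring carbon. It is bonded to C1 and C9, and it carries a methyl group and a difluoromethyl group, whose carbon holds two fluorines and one hydrogen. With four different groups, C3 is a stereocentre as drawn. The methyl group, the difluoromethyl group and the carbonyl oxygen stand outside the list of bonds that change.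

Two molecules come out of the one. New in the alkene `[CH2:9]=[C:3](C)C(F)F` is the carbon-carbon double bond, with C3 bearing the methyl and difluoromethyl groups and C9 a terminal methylene. New in `O=[C:1]=[O:5]` is the second carbon-oxygen double bond at C1.

In this class one molecule passes through the saddle point; level, geometries and harmonic frequencies: B3LYP-D3(BJ)/def2-SVP, gas phase; both barriers count from the reactant at its lowest located minimum.

Vibrations keep half a quantum each even at absolute zero: the zero-point energy; its change on the way to the saddle point goes into the barrier.

The barrier goes from 39.8 kcal/mol in electronic energy to 37.0 kcal/mol with zero-point energy: by -2.8 kcal/mol.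

Over 170 counted reactions of the class: a median of -2.4 kcal/mol, -2.8 kcal/mol to -2.0 kcal/mol for four in five.

Taking 2.4 kcal/mol off the electronic barrier of each of these reactions gave the one with zero-point energy to within 0.4 kcal/mol in at least four cases in five: the margin to keep.

39.8 kcal/mol less 2.4 kcal/mol leaves 37.4 kcal/mol; computed: 37.0 kcal/mol; the gap, 0.4 kcal/mol, lies inside the margin.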